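Ethane and formic hydrazide are the two molecules of this case, and the groups on and next to their reacting atoms can be read directly from the drawing: `C[CH3:3].N[NH:7][CH:6]=O>>C[CH2:3][CH:6]=O.N[NH2:7]`. A carbon-carbon bond forms, a hydrogen-nitrogen bond forms, a carbon-hydrogen bond breaks and a carbon-nitrogen bond breaks: this step and the other members of its class, steps that start from two molecules, taken from a public data set and computed anew, share this pattern of bonds. For the class it counts which bonds change and which of them share an atom, nothing else in the molecules; no member has more than 10 non-hydrogen atoms.

Ethane holds only carbon and hydrogen, joined throughout by single bonds. Its reacting carbon, C3, bears the methyl group, the hydrogen H3 and two further hydrogens. The hydrazide has two nitrogens, one carbon and one oxygen as its non-hydrogen atoms. C6 is its formyl carbon, with a double bond to oxygen, one hydrogen and a single bond to N7. N7 bears one hydrogen and the terminal amino group, which places a nitrogen-nitrogen bond right next to the reacting centre. Neither molecule carries a formal charge, and neither contains a ring as drawn.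

The two bonds that break are C3-H3 in ethane and N7-C6 in the hydrazide. The two that form are C3-C6, which joins the carbon skeleton of ethane to the formyl carbon, and H3-N7. At the saddle point, C3, H3, N7 and C6 make up a ring of four atoms. New in the products is a three-carbon chain: in propanal, C3 bears C6 in place of H3, and C6 now carries the ethyl group. In hydrazine, N7 bears the former H3 in place of C6, and each of the two nitrogens has two hydrogens.

One level throughout, B3LYP-D3(BJ)/def2-SVP, geometries and harmonic frequencies included; 298.15 K, ideal gases at 1 atm each; in this class two molecules meet at the saddle point; each barrier is taken from the separated molecules. Zero-point energy, thermal enthalpy and entropy all change on the way up; the first two changes, and minus the temperature times the third, make the electronic barrier a free energy of activation. This step's barrier is 75.0 kcal/mol in electronic energy and 84.1 kcal/mol in free energy: a correction of +9.1 kcal/mol. +11.5 kcal/mol is the entropy term by itself: where two molecules moved and turned freely, one unit does so at the saddle point, and the rest has become vibration. +9.7 kcal/mol is the median correction over 130 of the class's steps, and +8.3 kcal/mol to +11.2 kcal/mol holds four in five of them; the step told here lies inside that range. To estimate a further step of this class, add 9.7 kcal/mol to its electronic barrier and expect to be within 1.5 kcal/mol, as for at least four in five counted steps. For this step the sum is 84.7 kcal/mol, the computed barrier 84.1 kcal/mol: a gap of 0.6 kcal/mol, inside the margin.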